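`O=[S:9]1CCC1.Fc1c(F)c(F)c([C:3](=[O:6])[O:1][OH:4])c(F)c1F`

Notes to self on this saddle point. S9 stands in a ring of four atoms, bonded to two ring carbons, and already carries one oxygen. On the other molecule, C3 is attached to a benzene ring bearing five fluorine atoms; C3 carries O6 by a double bond and O1 by a single bond, O1 is bonded to O4, and O4 carries H4. The step as drawn: `O=[S:9]1CCC1.Fc1c(F)c(F)c([C:3](=[O:6])[O:1][OH:4])c(F)c1F>>O=[S:9]1(=[O:4])CCC1.Fc1c(F)c(F)c([C:3]([OH:6])=[O:1])c(F)c1F`.

Comparing the two sides: S9-O4 and H4-O6 form, while O4-H4 and O4-O1 break. C3-O6 drops to a single bond, and O1-C3 rises to a double bond. As drawn, from left to right, this step is an oxidation of a sulfoxide to a sulfone by a peracid. The barrier is computed for the neutral sulfoxide and the neutral peracid in the gas phase, so it gives no rate, and this step alone does not show how a sulfoxide compares with its sulfide.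

Two questions are open. How high does the saddle point stand above the separated molecules, and what number does each level give for it? And what reaction energy goes with each level?

The saddle point and the minima on both sides were optimised at B3LYP-D3(BJ)/def2-SVP, in gas phase; every other level here is a single point on those structures. For these notes, here the level is B3LYP-D3(BJ)/def2-SVP in the gas phase, energies are told in electronic energy and a barrier is measured from the separated molecules, save where something else is named. On its home level the step has a barrier that comes to 2.9 kcal/mol in electronic energy above the separated molecules at B3LYP-D3(BJ)/def2-SVP in the gas phase. The calculation gives it a reaction energy of -52.2 kcal/mol in electronic energy between the separate, relaxed molecules of the two sides at B3LYP-D3(BJ)/def2-SVP in the gas phase.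

Same functional, other basis set. This time the step has a barrier that comes to 2.3 kcal/mol in electronic energy above the separated molecules at B3LYP-D3(BJ)/6-31G(d)//B3LYP-D3(BJ)/def2-SVP in the gas phase. Set against B3LYP-D3(BJ)/def2-SVP, B3LYP-D3(BJ)/6-31G(d)//B3LYP-D3(BJ)/def2-SVP moves the barrier, counted from the separated molecules, by 0.6 kcal/mol: the two values count as about the same; both barriers are in electronic energy in the gas phase. Beside it stands a reaction energy of -54.4 kcal/mol in electronic energy between the separate, relaxed molecules of the two sides at B3LYP-D3(BJ)/6-31G(d)//B3LYP-D3(BJ)/def2-SVP in the gas phase.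

A second functional comes next, taken through three basis sets. The opening one yields a barrier that comes to 17.2 kcal/mol in electronic energy above the separated molecules at M06-2X/6-31G(d)//B3LYP-D3(BJ)/def2-SVP in the gas phase. Set against B3LYP-D3(BJ)/def2-SVP, M06-2X/6-31G(d)//B3LYP-D3(BJ)/def2-SVP raises the barrier, counted from the separated molecules, by 14.3 kcal/mol; both barriers are in electronic energy in the gas phase. Its companion is a reaction energy of -56.4 kcal/mol in electronic energy between the separate, relaxed molecules of the two sides at M06-2X/6-31G(d)//B3LYP-D3(BJ)/def2-SVP in the gas phase.

On to the second basis set, which yields a barrier that comes to 17.1 kcal/mol in electronic energy above the separated molecules at M06-2X/6-311+G(d,p)//B3LYP-D3(BJ)/def2-SVP in the gas phase. Set against B3LYP-D3(BJ)/def2-SVP, M06-2X/6-311+G(d,p)//B3LYP-D3(BJ)/def2-SVP raises the barrier, counted from the separated molecules, by 14.2 kcal/mol; both barriers are in electronic energy in the gas phase. With it comes a reaction energy of -56.1 kcal/mol in electronic energy between the separate, relaxed molecules of the two sides at M06-2X/6-311+G(d,p)//B3LYP-D3(BJ)/def2-SVP in the gas phase.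

The third basis set yields a barrier that comes to 18.9 kcal/mol in electronic energy above the separated molecules at M06-2X/def2-TZVP//B3LYP-D3(BJ)/def2-SVP in the gas phase. Set against B3LYP-D3(BJ)/def2-SVP, M06-2X/def2-TZVP//B3LYP-D3(BJ)/def2-SVP raises the barrier, counted from the separated molecules, by 16.0 kcal/mol; both barriers are in electronic energy in the gas phase. Its companion is a reaction energy of -69.4 kcal/mol in electronic energy between the separate, relaxed molecules of the two sides at M06-2X/def2-TZVP//B3LYP-D3(BJ)/def2-SVP in the gas phase.

One further functional remains, with a single basis set. Here the step has a barrier that comes to 8.4 kcal/mol in electronic energy above the separated molecules at PBE0-D3(BJ)/def2-TZVP//B3LYP-D3(BJ)/def2-SVP in the gas phase. Set against B3LYP-D3(BJ)/def2-SVP, PBE0-D3(BJ)/def2-TZVP//B3LYP-D3(BJ)/def2-SVP raises the barrier, counted from the separated molecules, by 5.5 kcal/mol; both barriers are in electronic energy in the gas phase. Closing the notes is a reaction energy of -71.1 kcal/mol in electronic energy between the separate, relaxed molecules of the two sides at PBE0-D3(BJ)/def2-TZVP//B3LYP-D3(BJ)/def2-SVP in the gas phase. Outside that comparison, ωB97M-V/def2-TZVP, which benchmarks usually find more accurate, gives this step a barrier of 15.3 kcal/mol on the same geometries.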